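`N[C:6]1([N:9]=[C:1]=O)CC[CH2:7]1`

Let us begin with the bonds. C7-C1 forms and C7-C6 breaks. That is what we read when we set the reactant `N[C:6]1([N:9]=[C:1]=O)CC[CH2:7]1` beside the product `N[C:6]1=[N:9][C:1](=O)[CH2:7]CC1`. In the reactant, C6 is a carbon of a four-membered carbocycle; it carries an amino group and, through N9, the isocyanate group, whose carbon is C1. C7 is the ring methylene next to C6. In the product, C7 has left C6 and is joined to C1, so N9 and C1 now belong to the ring, and the ring as drawn has six members. Alongside this, C6-N9 rises to a double bond, and C1-N9 drops to a single bond, while the oxygen on C1 stays where it is as a carbonyl oxygen.

At the saddle point the reacting atoms C6, N9, C1 and C7 form a ring of four atoms: the methylene carbon passes from one end of the chain to the other.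

We have the saddle point and the minima on both sides optimised at B3LYP-D3(BJ)/def2-SVP. On these structures we also have single points at two other levels. What we want to know is this: how high is the barrier for this migration, and how far does the number depend on the level we name beside it?

Before any number goes on the board, the convention: energies are given in electronic energy at B3LYP-D3(BJ)/def2-SVP in the gas phase, unless something else is named, and a barrier is counted from the minimum at the reactant end of the path.

We take the shifts to start with, and we keep the basis set of the geometry for the opening comparison. We note that going from B3LYP-D3(BJ)/def2-SVP to B3LYP/def2-SVP//B3LYP-D3(BJ)/def2-SVP, in electronic energy in the gas phase, moves the barrier, counted from the minimum at the reactant end of the path, by 0.8 kcal/mol, which counts as about the same. Next we turn to the remaining level, and here going from B3LYP-D3(BJ)/def2-SVP to M06-2X/def2-TZVP//B3LYP-D3(BJ)/def2-SVP, in electronic energy in the gas phase, raises the barrier, counted from the minimum at the reactant end of the path, by 3.5 kcal/mol.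

Now we write the barriers themselves in a row: keeping the structures of the saddle point and of the minima on both sides as B3LYP-D3(BJ)/def2-SVP gave them, the barrier in electronic energy above the minimum at the reactant end of the path in the gas phase is 44.8 kcal/mol at B3LYP-D3(BJ)/def2-SVP, 45.6 kcal/mol at B3LYP/def2-SVP and 48.3 kcal/mol at M06-2X/def2-TZVP.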